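`c1cc([C:5]2=[CH:6][C@@H:3]3CC[C@H:7]2[C:1]3=[O:4])ccn1`

Look at C5, the one position that changes in this set of ketones. The groups tried there are cyanomethyl, bromo, nitro, methoxycarbonyl, propanoyl, trifluoromethyl, chloro, trifluoromethoxy and phenyl, along with the groups drawn in `O=C1[C@@H]2CC[C@H]1C=C2c1ccncc1`, `O=C1[C@@H]2CC[C@H]1C=C2C1OCCO1` and `O=C1[C@H]2CC[C@@H]1C=C2c1ccc(C(F)(F)F)cc1`.

Everything else stays the same. The skeleton is a six-membered carbon ring with a carbonyl carbon bridging across it, as in the phenyl compound `O=C1[C@@H]2CC[C@H]1C=C2c1ccccc1`. The reaction is the loss of that bridge as carbon monoxide, written out for the same compound as `c1ccc([C:5]2=[CH:6][C@@H:3]3CC[C@H:7]2[C:1]3=[O:4])cc1>>[O+:4]#[C-:1].c1ccc([C:5]2=[CH:7]CC[CH:3]=[CH:6]2)cc1`. Two bonds break, C3-C1 and C7-C1, and C1 leaves with O4, while C1-O4 rises to a triple bond. In the part left behind, C3-C6 rises to a double bond, C5-C7 rises to a double bond, and C6-C5 drops to a single bond. What remains is a six-membered ring with two double bonds, and the varied group stays on one of the doubly bonded carbons.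

Where does the group sit relative to all this? In the ketone, C5 is doubly bonded to C6 and singly bonded to C7, and C7 holds the bridging carbon C1. C3 holds C1 as well, but C3 connects to C5 through C6. Every group therefore stands one bond away from C7 and two bonds away from C3, so the two breaking bonds are placed differently with respect to it.

Read from the drawings alone, the atom bound to C5 sorts the members. Bromo and chloro put a halogen there, nitro a nitrogen, trifluoromethoxy an oxygen. The rest join through carbon: a ring carbon in phenyl and in the groups of `O=C1[C@@H]2CC[C@H]1C=C2c1ccncc1` and `O=C1[C@H]2CC[C@@H]1C=C2c1ccc(C(F)(F)F)cc1`; a carbonyl carbon in methoxycarbonyl and propanoyl; a saturated carbon in cyanomethyl, trifluoromethyl and the group of `O=C1[C@@H]2CC[C@H]1C=C2C1OCCO1`.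

How high is the climb to lose carbon monoxide, and how much does it move with the group? What follows is electronic energy at ωB97M-V/def2-TZVP on geometries from B3LYP-D3(BJ)/def2-SVP in the gas phase wherever nothing else is named, with each barrier counted from the minimum at the reactant end of the path. Across the series, the calculation gives a range of 4.4 kcal/mol between the lowest and the highest value of the barrier in electronic energy above the minimum at the reactant end of the path at ωB97M-V/def2-TZVP//B3LYP-D3(BJ)/def2-SVP in the gas phase in the series. For the one group bound through nitrogen, the lowest barrier in electronic energy above the minimum at the reactant end of the path at ωB97M-V/def2-TZVP//B3LYP-D3(BJ)/def2-SVP in the gas phase in the series is 33.7 kcal/mol, for the nitro member. Setting a carbonyl-bound group beside a saturated one, the barrier in electronic energy above the minimum at the reactant end of the path at ωB97M-V/def2-TZVP//B3LYP-D3(BJ)/def2-SVP in the gas phase for the methoxycarbonyl member, 35.5 kcal/mol, is lower than that for the 1,3-dioxolan-2-yl member, 36.6 kcal/mol. Pair the other carbonyl-bound group with another saturated one, and the barrier in electronic energy above the minimum at the reactant end of the path at ωB97M-V/def2-TZVP//B3LYP-D3(BJ)/def2-SVP in the gas phase for the propanoyl member, 36.3 kcal/mol, and that for the trifluoromethyl member, 36.8 kcal/mol, are about the same. Chloro and trifluoromethoxy put two different atoms on C5, and the barrier in electronic energy above the minimum at the reactant end of the path at ωB97M-V/def2-TZVP//B3LYP-D3(BJ)/def2-SVP in the gas phase for the chloro member, 36.8 kcal/mol, and that for the trifluoromethoxy member, 35.9 kcal/mol, are about the same. A ring carbon against a saturated carbon gives this pairing: the barrier in electronic energy above the minimum at the reactant end of the path at ωB97M-V/def2-TZVP//B3LYP-D3(BJ)/def2-SVP in the gas phase for the 4-pyridyl member, 37.8 kcal/mol, and that for the cyanomethyl member, 37.7 kcal/mol, are about the same. The third ring-bound group comes with a 37.8 kcal/mol barrier in electronic energy above the minimum at the reactant end of the path at ωB97M-V/def2-TZVP//B3LYP-D3(BJ)/def2-SVP in the gas phase for the 4-(trifluoromethyl)phenyl member. The unsubstituted ring comes with a 38.1 kcal/mol barrier in electronic energy above the minimum at the reactant end of the path at ωB97M-V/def2-TZVP//B3LYP-D3(BJ)/def2-SVP in the gas phase for the phenyl member. That leaves bromo, with a 36.7 kcal/mol barrier in electronic energy above the minimum at the reactant end of the path at ωB97M-V/def2-TZVP//B3LYP-D3(BJ)/def2-SVP in the gas phase for the bromo member.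

Now to the structure at the top of the climb. Charges are IAO charges and bond orders are Wiberg bond orders in the IAO basis, at B3LYP-D3(BJ)/def2-SVP. The transition state is central in all twelve members. How far has each breaking bond come? For the nitro compound, C3-C1 has made 65% of its change in bond order at the transition state of the nitro member, and C7-C1 has made 49% of its change in bond order. C3-C1 is further along than C7-C1 at the transition state of the nitro member. In the trifluoromethoxy compound, C3-C1 has made 56% of its change in bond order at the transition state of the trifluoromethoxy member, and C7-C1 has made 57% of its change in bond order. At the transition state of the trifluoromethoxy member, C7-C1 and C3-C1 are about equally far along. For the carbonyl-bound propanoyl group, C3-C1 is further along than C7-C1 at the transition state of the propanoyl member. How evenly do the bonds change overall? The propanoyl compound shows a synchronicity of 0.85 at the transition state of the propanoyl member, and the chloro compound shows a synchronicity of 0.99 at the transition state of the chloro member.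

Next, the atom that carries the group, in the starting ketone. The calculation finds a charge of 0.17 e on C5 at the reactant end of the path for the trifluoromethoxy member, a charge of 0.02 e on C5 at the reactant end of the path for the nitro member and a charge of -0.08 e on C5 at the reactant end of the path for the bromo member. The ring-bound phenyl compound has a charge of 0.00 e on C5 at the reactant end of the path for the phenyl member, and the saturated cyanomethyl compound has a charge of 0.01 e on C5 at the reactant end of the path for the cyanomethyl member. Set beside the climb, across the series the barrier in electronic energy above the minimum at the reactant end of the path at ωB97M-V/def2-TZVP//B3LYP-D3(BJ)/def2-SVP in the gas phase shows no usable straight-line relation with the charge on C5 at the reactant end of the path.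

Now the reaction energies. In rising order of the reaction energy in electronic energy between the minima at the two ends of the path at ωB97M-V/def2-TZVP//B3LYP-D3(BJ)/def2-SVP in the gas phase: the nitro member, 2.3 kcal/mol, and the trifluoromethoxy member, 3.0 kcal/mol, about the same; the trifluoromethyl member, 4.1 kcal/mol, and the chloro member, 4.3 kcal/mol, and the methoxycarbonyl member, 4.4 kcal/mol, and the bromo member, 4.5 kcal/mol, and the cyanomethyl member, 4.6 kcal/mol, about the same; the 1,3-dioxolan-2-yl member, 5.7 kcal/mol, and the 4-(trifluoromethyl)phenyl member, 5.9 kcal/mol, and the 4-pyridyl member, 5.9 kcal/mol, and the propanoyl member, 5.9 kcal/mol, and the phenyl member, 6.5 kcal/mol, about the same. Does the reaction energy go along with the barrier here? Among the twelve members, in twenty-three of the twenty-five pairs that differ in both, the lower barrier in electronic energy above the minimum at the reactant end of the path at ωB97M-V/def2-TZVP//B3LYP-D3(BJ)/def2-SVP in the gas phase goes with the lower reaction energy between the minima at the two ends of the path, in the other two with the higher; in eleven further pairs the barrier differs though the reaction energy does not.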